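`C/[N+:7]([O-:1])=[CH:6]/c1cccs1.C[C:4](CC#N)=[CH2:2]`

Both reactions use the same alkene, `C[C:4](CC#N)=[CH2:2]`, with a methyl group and a cyanomethyl group on C4 and a methylene end at C2. Its partner in both cases holds the same chain of atoms, C6, N7 and O1, with a double bond between C6 and N7, formal charges on N7 and O1, and a methyl group on N7. The 2-thienyl member runs as `C/[N+:7]([O-:1])=[CH:6]/c1cccs1.C[C:4](CC#N)=[CH2:2]>>C[N:7]1[O:1][C@@:4](C)(CC#N)[CH2:2][C@@H:6]1c1cccs1`, and the ethyl member as `CC/[CH:6]=[N+:7](/C)[O-:1].C[C:4](CC#N)=[CH2:2]>>CC[C@@H:6]1[N:7](C)[O:1][C@@:4](C)(CC#N)[CH2:2]1`. In each of them C6-C2 forms and O1-C4 forms, C6-N7 drops to a single bond and C2-C4 drops to a single bond, and the atoms C6, N7, O1, C4 and C2 end up in one ring.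

What differs? Only the group on C6: a 2-thienyl group in one member, an ethyl group in the other. C6 is an atom that gains a bond, C6-C2, and the group sits directly on it. The other new bond, O1-C4, starts at O1, two bonds away from C6 through N7. What does the change do to the barrier? And what does it do to each new bond, the one at the changed atom and the one at the oxygen end of the chain?

Start with the barrier. On the energies, the level is ωB97M-V/def2-TZVP//B3LYP-D3(BJ)/def2-SVP in the gas phase, the energies are given in electronic energy and a barrier is counted from the complex of the two partners, unless something else is named. Going from the ethyl member to the 2-thienyl member raises the barrier in electronic energy above the complex of the two partners at ωB97M-V/def2-TZVP//B3LYP-D3(BJ)/def2-SVP in the gas phase by 5.1 kcal/mol, from 21.8 kcal/mol to 26.9 kcal/mol.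

Where on the path does each transition state stand? For what comes now, the bond orders are of Wiberg's kind, in the IAO basis and the charges are IAO charges, at B3LYP-D3(BJ)/def2-SVP. The transition state of the ethyl member is early, and the transition state of the 2-thienyl member is central. The optimised structures have C6-C2 at 2.13 Å and O1-C4 at 2.15 Å at the transition state of the ethyl member, and C6-C2 at 2.11 Å and O1-C4 at 2.07 Å at the transition state of the 2-thienyl member.

What of the bond at the changed atom? The group sits on C6, and the bond to look at now is C6-C2. The two members are about the same in the C6-C2 distance, the charge on C6, the charge on C2 and the charge on C4, all at the transition state.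

And the bond at the oxygen end of the chain? That bond is O1-C4, with C4 as the substituted end of the alkene. O1-C4 at the transition state of the 2-thienyl member, 2.07 Å, is shorter than that bond at the transition state of the ethyl member, 2.15 Å. O1 is the atom of the chain that enters this bond. The calculation has O1 with a charge of -0.46 e at the transition state of the ethyl member and O1 with a charge of -0.44 e at the transition state of the 2-thienyl member.

Where does each step end? Both paths close a ring on the atoms C6, N7, O1, C4 and C2, and the two products differ in the group on C6. The reaction energy in electronic energy between the minima at the two ends of the path at ωB97M-V/def2-TZVP//B3LYP-D3(BJ)/def2-SVP in the gas phase for the ethyl member, -24.2 kcal/mol, is lower than that for the 2-thienyl member, -19.2 kcal/mol.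

And how does the barrier in this pair go with the O1-C4 distance at the transition state?

In this pair the lower barrier in electronic energy above the complex of the two partners at ωB97M-V/def2-TZVP//B3LYP-D3(BJ)/def2-SVP in the gas phase goes with the longer O1-C4 distance at the transition state.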